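`O[C:2](C[C:4](O)(O)[CH2:9][OH:8])=[O:1]`

Let us put the bonds on the board, because the whole step is there. Two bonds have to be made: C4-C2 forms and O1-H8 forms. Two have to go: C4-C9 breaks and O8-H8 breaks. Alongside these, C9-O8 rises to a double bond and C2-O1 drops to a single bond.

Now we read that off the starting molecule, `O[C:2](C[C:4](O)(O)[CH2:9][OH:8])=[O:1]`. C2 is the carbon of the acid group and O1 is its doubly bonded oxygen. One methylene group links C2 to C4, and C4 carries two hydroxyl groups as well as the hydroxymethyl arm, which is C9, O8 and H8. When C4 binds C2, those two carbons and the methylene between them close a three-membered ring, and we arrive at `O[C:2]1([OH:1])C[C:4]1(O)O`. The arm leaves as `[CH2:9]=[O:8]`, and its hydrogen H8 ends up on O1. If we trace the reacting atoms at the saddle point, we go from C2 to O1, H8, O8, C9, C4 and back to C2, a ring of six atoms.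

What do we want to know? How high does the molecule have to climb to reach that saddle point? How does the product pair stand against the reactant? And how does the answer move when we keep the structures and change only the level?

We fix our bookkeeping before any energy goes on the board: barriers are counted from the minimum at the reactant end of the path; unless something else is named they are given in electronic energy, in the gas phase, at B3LYP-D3(BJ)/def2-SVP. For the climb, the calculation gives a barrier in electronic energy above the minimum at the reactant end of the path at B3LYP-D3(BJ)/def2-SVP in the gas phase that comes to 79.6 kcal/mol. For the balance across the step, it gives a 58.0 kcal/mol reaction energy in electronic energy between the minima at the two ends of the path at B3LYP-D3(BJ)/def2-SVP in the gas phase.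

We go through the other levels by name, starting with the one that has the same basis set. There the calculation gives a barrier in electronic energy above the minimum at the reactant end of the path at B3LYP/def2-SVP//B3LYP-D3(BJ)/def2-SVP in the gas phase that comes to 80.3 kcal/mol. As for the shift, set against B3LYP-D3(BJ)/def2-SVP, B3LYP/def2-SVP//B3LYP-D3(BJ)/def2-SVP moves the barrier, counted from the minimum at the reactant end of the path, by 0.6 kcal/mol, which counts as about the same, both in electronic energy in the gas phase. The balance comes out as a 57.5 kcal/mol reaction energy in electronic energy between the minima at the two ends of the path at B3LYP/def2-SVP//B3LYP-D3(BJ)/def2-SVP in the gas phase.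

Next come the two levels with the other basis set. From the first of them we have a barrier in electronic energy above the minimum at the reactant end of the path at M06-2X/def2-TZVP//B3LYP-D3(BJ)/def2-SVP in the gas phase that comes to 84.7 kcal/mol. Held beside our starting value, set against B3LYP-D3(BJ)/def2-SVP, M06-2X/def2-TZVP//B3LYP-D3(BJ)/def2-SVP raises the barrier, counted from the minimum at the reactant end of the path, by 5.1 kcal/mol, both in electronic energy in the gas phase. Across the step this gives a 56.6 kcal/mol reaction energy in electronic energy between the minima at the two ends of the path at M06-2X/def2-TZVP//B3LYP-D3(BJ)/def2-SVP in the gas phase.

One level remains on our list. For the climb, the calculation gives a barrier in electronic energy above the minimum at the reactant end of the path at ωB97M-V/def2-TZVP//B3LYP-D3(BJ)/def2-SVP in the gas phase that comes to 86.0 kcal/mol. For the two ends of the path it gives a 58.8 kcal/mol reaction energy in electronic energy between the minima at the two ends of the path at ωB97M-V/def2-TZVP//B3LYP-D3(BJ)/def2-SVP in the gas phase. And for the shift, set against B3LYP-D3(BJ)/def2-SVP, ωB97M-V/def2-TZVP//B3LYP-D3(BJ)/def2-SVP raises the barrier, counted from the minimum at the reactant end of the path, by 6.3 kcal/mol, both in electronic energy in the gas phase.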